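The bonds at issue in `[OH+]=C([C:6](C(F)(F)F)=[CH2:1])[C:8](C(F)(F)F)=[CH2:9]>>OC1=[C:8](C(F)(F)F)[CH2:9][CH2:1][C+:6]1C(F)(F)F` are C1-C9, which has to be made, and C1-C6 and C8-C9, each of which has to give up its double bond. As drawn, from left to right, this step is a Nazarov cyclisation. The reactant is a protonated ketone: its oxygen carries one hydrogen and the formal positive charge, and it is double-bonded to an unlabelled carbonyl carbon. That carbonyl carbon stands between two alkenyl arms, which are alike as drawn. In one arm, C6 is bonded to the carbonyl carbon, bears a trifluoromethyl group and is double-bonded to the methylene carbon C1. In the other arm, C8 is bonded to the carbonyl carbon, bears another trifluoromethyl group and is double-bonded to the methylene carbon C9. C1 and C9 are the terminal carbons of the chain, each with two hydrogens, and the reactant has no bond between them. The chain runs from C1 through C6, the carbonyl carbon and C8 to C9, five carbons in a row. C1-C9 forms, and this new bond closes a five-membered ring of exactly those five carbons. C1-C6 drops to a single bond, and C8-C9 drops to a single bond. In the product, C1 and C9 are neighbouring ring methylene carbons. C6 bears its trifluoromethyl group and now the formal positive charge. C8 bears its trifluoromethyl group and a new double bond to the former carbonyl carbon, which carries a hydroxyl group. Counted from the reactant at its lowest located minimum; in this class one molecule passes through the saddle point; all at B3LYP-D3(BJ)/def2-SVP in the gas phase, the geometries and harmonic frequencies too. Zero-point energy is what a molecule's vibrations keep at absolute zero; a barrier takes in its change from starting point to saddle point. This reaction's barrier: 20.0 kcal/mol in electronic energy, 19.0 kcal/mol with zero-point energy; the correction is -1.0 kcal/mol. Over 133 counted reactions of the class: a median of -0.8 kcal/mol, -1.0 kcal/mol to -0.5 kcal/mol for four in five. Taking 0.8 kcal/mol off the electronic barrier of each of these reactions gave the one with zero-point energy to within 0.3 kcal/mol in at least four cases in five: the margin to keep. Here: 20.0 kcal/mol less 0.8 kcal/mol leaves 19.2 kcal/mol, against 19.0 kcal/mol computed: 0.2 kcal/mol apart, inside the margin.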